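`C[CH:5](N)[CH2:3][CH:4]=O`

A: C3-H5 forms, C5-C4 forms, C5-H5 breaks and C3-C4 breaks. The reaction as drawn is `C[CH:5](N)[CH2:3][CH:4]=O>>C[C:5](N)([CH:4]=O)[CH3:3]`.

B: So H5 leaves C5 for C3, and C4 leaves C3 for C5?

A: Yes, H5 and the aldehyde carbon C4 trade places between C3 and C5. In the reactant C5 carries a methyl group, the amino group, H5 and C3, and C3 is a methylene group between C5 and C4. In the product C5 carries the methyl group, the amino group, C4 and C3, and C3 is a second methyl group on C5. The oxygen stays on C4 throughout, and the nitrogen stays on C5.

B: What shape do the reacting atoms take at the transition state?

A: C3, C4, C5 and H5 form a ring of four atoms.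

B: On what footing are the numbers given?

A: The level is B3LYP-D3(BJ)/def2-SVP in the gas phase and the energies are given in electronic energy, unless something else is named; a barrier is counted from the minimum at the reactant end of the path. The charges are IAO charges and the bond orders are of Wiberg's kind, in the IAO basis.

B: Take the two bonds at C5, C5-C4 and C5-H5, and the two bonds at C3, C3-H5 and C3-C4.

A: For those four bonds, 27% into the stretch of the path in which the bonds change, the electronic energy at B3LYP-D3(BJ)/def2-SVP in the gas phase stands at 78.7 kcal/mol above the minimum at the reactant end of the path; C3-H5 is 1.55 Å long (bond order 0.16), C5-C4 is 1.75 Å long (0.49), C5-H5 is 1.15 Å long (0.71), C3-C4 is 1.49 Å long (0.99).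

B: Where does the transition state lie?

A: The transition state lies at 40% of the stretch of the path in which the bonds change.

B: How high is it?

A: For that saddle point the calculation has a barrier of 85.6 kcal/mol in electronic energy above the minimum at the reactant end of the path at B3LYP-D3(BJ)/def2-SVP in the gas phase. Next to it stands a barrier of 84.8 kcal/mol in electronic energy above the minimum at the reactant end of the path at ωB97M-V/def2-TZVP//B3LYP-D3(BJ)/def2-SVP in the gas phase.

B: How far have the bond changes come there?

A: Judged by how far the bond changes have come at the transition state, 44% on average (under 40% early, over 60% late), the transition state is central; the per cent of the stretch says where it lies on the way, which is another measure.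

B: Which of the two bonds at C5 has come further at the transition state?

A: At the transition state, C5-H5 is less advanced than C5-C4.

B: Do the bonds change together or one after the other?

A: Along the path C3-H5 changes before C3-C4; along the path C5-H5 changes before C3-C4; along the path C3-C4 lags behind C5-C4. The path runs in one stage.

B: At what place on the stretch does C3-C4 reach half of its change?

A: C3-C4 reaches half of its change at 81% of the stretch of the path in which the bonds change.

B: Now look at C3 once more, at C3-H5 and C3-C4.

A: With those two bonds in view, 98% into the stretch of the path in which the bonds change, the electronic energy at B3LYP-D3(BJ)/def2-SVP in the gas phase stands at 42.4 kcal/mol above the minimum at the reactant end of the path; C3-H5 is 1.10 Å long (bond order 0.94), C5-C4 is 1.45 Å long (1.03), C5-H5 is 2.22 Å long (0.00), C3-C4 is 1.92 Å long (0.31). The point at 98% of that stretch is not the path's end: its energy stands 46.0 kcal/mol above the minimum at the product end of the path. The calculation gives a reaction energy in electronic energy between the minima at the two ends of the path at B3LYP-D3(BJ)/def2-SVP in the gas phase that comes to -3.6 kcal/mol.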